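A: Here is the reaction as drawn: `c1(ccc2c(nc([nH]2)[C@H]([C@@H](C)O)[NH2+:1][C@@]([O-:2])(C)Oc2ccccc2)c1)C(C)C.[O:3]=[c:9]1cccc[nH:4]1>>C[C@@H](O)[C@H]([NH:1][C@](C)([OH:2])Oc1ccccc1)c1nc2cc(ccc2[nH]1)C(C)C.c1[n:4][c:9](ccc1)[OH:3]`. The forecaster pictured the pyridone as a shuttle serving both charged sites of the substrate in one cyclic arrangement.

B: The change drawn is a proton relay via 2-pyridone that turns a zwitterionic tetrahedral adduct into the neutral one.

B: The substrate carries formal charges on N1 and O2, and the pyridone carries neither. What did the forecaster make of them?

A: The forecaster argued that separated charges would be very costly in the gas phase. It reasoned that O2 should be a strong base and that the proton on N1 should be strongly acidic.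

B: And what would that mean for the climb?

A: It expected the reactants to lie in a shallow minimum. It expected the loss of the charges to release a great deal of energy, even after the cost of the tautomer change in the pyridone. The forecaster reasoned that little more than proton motion over short distances should be needed, and that loss of zero-point energy should reduce the barrier further.

B: Where did it put the protons?

A: It reasoned that the charge on O2 should be the driving force, so H4 should move first. It pictured H4 near the centre between N4 and O2, slightly toward O2. H1 should stay closer to N1. It expected N4-H4 to be well stretched beyond a normal bond.

B: Now the calculation, please.

A: The source of both geometries and energies is a neural network potential named OrbMol v2. Gas-phase free energy (Grimme's treatment of low modes, 1 atm and 298 K) is meant, counted from the minimum at the start of the path; at the reactant end the molecules form one complex. The barrier counts from a single conformer and arrangement of the partners, and a lower one is not ruled out.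

B: What is the balance of the step?

A: The calculation finds a reaction energy of -4.6 kcal/mol, between the two end minima, where the products remain together as one complex.

B: And how high is the saddle point?

A: The step comes with a barrier of 2.8 kcal/mol. The blind guess of 3.0 kcal/mol for the barrier lies 0.2 kcal/mol over the calculated value.

B: Then the bonds. What do you mean by bond order in what comes next?

A: Bond orders are Wiberg's, by GFN2-xTB.

B: Shall we look at H1?

A: The saddle point has an N1-H1 bond order of 0.53 at the transition state and an H1-O3 bond order of 0.35. The optimised structures give N1-H1 at 1.05 Å at the reactant end of the path and N1-H1 at 1.21 Å at the saddle. On the receiving oxygen they give H1-O3 measuring 1.00 Å at the path's end and H1-O3 at 1.29 Å in the transition state. In the pyridone ring the same saddle point has an O3-C9 bond order of 1.33.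

B: And H4, the proton on the other side of the ring?

A: Here the saddle point has an N4-H4 bond order of 0.40 and an O2-H4 bond order of 0.47.

B: What are the lengths on the nitrogen side?

A: The computed structures have N4-H4 measuring 1.04 Å in the path's first minimum and N4-H4 at 1.30 Å at the saddle point. The forecast of 1.30 Å for N4-H4 is exactly the calculated value.

B: And on the oxygen side?

A: There the structures have O2-H4 at 0.98 Å at the path's product end and O2-H4 at 1.19 Å in the transition structure. The forecast of 1.20 Å for O2-H4 is 0.01 Å longer than the calculated value. The potential aims to copy ωB97M-V/def2-TZVPD. To agree with DFT on similar steps, the energy of the saddle point was lowered by three tenths of a kcal/mol. The drawing leaves out a hydrogen bond from a hydrogen on nitrogen of the substrate to O2, present at the start and at the transition state. The drawing leaves out a hydrogen bond from a hydrogen on nitrogen of the substrate to a hydroxyl oxygen of the substrate, present at the transition state.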